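`CCOC(=O)[C@@:8]1(C)[CH:4]=[CH:6][CH2:3]1`

A: C8 carries both substituents of this molecule, an ethyl ester group and a methyl group, and the step as drawn is `CCOC(=O)[C@@:8]1(C)[CH:4]=[CH:6][CH2:3]1>>CCOC(=O)/[C:8](C)=[CH:4]\[CH:6]=[CH2:3]`.

B: What are its neighbours in the ring?

A: C8 is bonded to C4 and to C3. C4 and C6 are the two carbons of the ring double bond, each with one hydrogen, and C3 is the methylene carbon between C6 and C8. That makes a four-membered carbon ring.

B: Does any other ring carbon bear a substituent?

A: None does. C4, C6 and C3 bear hydrogens alone. The carbonyl carbon of the ester group is bonded directly to C8, so C8 is the one reacting atom with a group on it.

B: Which ring bond is lost on the product side?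

A: C8-C3 breaks. The product is an open chain of four carbons, with C3 as a terminal methylene at one end and C8, bearing both groups, at the other.

B: And what becomes of the ring double bond?

A: C4-C6 drops to a single bond. C8-C4 rises to a double bond, and C6-C3 rises to a double bond. The ring has opened to a diene, and along the chain the ester carbonyl and the two carbon-carbon double bonds alternate with single bonds.

B: Is C8 a stereocentre on both sides?

A: Only in the reactant as drawn. In the product C8 is a doubly bonded carbon, and the C8-C4 double bond is drawn with the ester group and C6 on the same side and the methyl group on the other.

B: What does it cost to open this ring?

A: No structure was relaxed in a solvent: each number there rests on single points at the gas-phase geometries and is set against the gas phase; energies are electronic, at B3LYP-D3(BJ)/def2-SVP, the barrier counted from the minimum at the reactant end of the path; 0.5 kcal/mol or less counts as about the same.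

B: And for this opening?

A: The calculation finds a barrier of 30.1 kcal/mol in the gas phase.

A: In the conductor-like model acetonitrile lowers the barrier by 0.6 kcal/mol and toluene lowers it by 0.3 kcal/mol: the second counts as about the same as in the gas phase.

A: In SMD acetonitrile lowers the barrier by 0.1 kcal/mol and toluene raises it by 0.2 kcal/mol: both count as about the same as in the gas phase.

B: The conductor-like model and SMD lie within 0.5 kcal/mol of each other in the barrier, for each solvent.

A: By charge is meant the IAO charge.

B: The labelled atoms are the four ring carbons of the reactant as drawn, C8, C4, C6 and C3: C8-C3 breaks, C8-C4 and C6-C3 rise to double bonds, and C4-C6 drops to a single bond.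

A: Signs aside, the labelled atoms bear about as much charge at the transition state as at the reactant end of the path.

A: In every 100 steps computed alike whose labelled atoms bear about as much charge, signs aside, at the transition state, acetonitrile in the conductor-like model lowers the barrier in 54, raises it in 13 and leaves it about the same in 33: this step belongs to the 54 with the lower barrier; in SMD acetonitrile leaves this step's barrier about the same.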